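Which bonds change in `N[c:9]1[nH][c:4](N)[c:8](O)[cH:2]1>>N[C@:9]12N[C@@:4]1(N)[C:8](O)=[CH:2]2`, and what barrier does the calculation give for this step?

C4-C9 has to be made, and it is the one new bond of the step. Nothing breaks outright. C4-C8 drops to a single bond, C9-C2 drops to a single bond, and C8-C2 rises to a double bond. The steps of its class are taken from two public data sets and computed anew: those in which the same pattern of bonds between the same elements forms, breaks and changes in order.

Let us go through it patiently, starting from the reactant. It is a pyrrole: a five-membered ring of C9, the ring nitrogen, C4, C8 and C2, with a hydrogen on the ring nitrogen. As drawn, the ring has two carbon-carbon double bonds, C4-C8 and C9-C2, joined by the single bond C8-C2. C4 and C9 are the two carbons attached to the ring nitrogen, and in the reactant they have no bond to each other. Each of them bears an amino group. C8 bears a hydroxyl group, and C2 bears a hydrogen.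

All four reacting atoms are carbons. The ring nitrogen is not among them: its two bonds to carbon are drawn single on both sides of the arrow. One molecule goes in and one comes out, with the same atoms, and there is no partner.

The product, `N[C@@:9]12[CH:2]=[C:8](O)[C@:4]1(N)N2`, has two rings that share the new C4-C9 bond: a three-membered ring of C4, C9 and the ring nitrogen, and a four-membered ring of C4, C8, C2 and C9. C4 and C9 now each bear four single bonds and are drawn as stereocentres, and each still has its amino group. The double bond of the four-membered ring carries the hydroxyl group on C8 and the hydrogen on C2.

On geometries from B3LYP-D3(BJ)/def2-SVP throughout: electronic energies in the gas phase, with barriers from the minimum at the reactant end of the path. -0.7 kcal/mol: by so much this step's barrier moves from M06-2X/def2-TZVP, 80.1 kcal/mol, to ωB97M-V/def2-TZVP, 79.4 kcal/mol. For that change the class's median is -1.2 kcal/mol over 60 steps computed alike; eight of ten lie between -1.9 kcal/mol and -0.7 kcal/mol; this step lies at the upper edge of that span. What to allow for on a next step of this class computed alike: 0.7 kcal/mol around the barrier at M06-2X/def2-TZVP with the class's median added, as in eight of ten or more of these steps. This step's own sum, 78.9 kcal/mol, misses its barrier at ωB97M-V/def2-TZVP by 0.5 kcal/mol: within the allowance; taken as it is, the barrier at M06-2X/def2-TZVP misses that at ωB97M-V/def2-TZVP by 0.7 kcal/mol; this step is itself among the 60 steps counted.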